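`Fc1c(F)c(F)c([C@@H:9]2[CH:4]=[CH:3][CH2:6]2)c(F)c1F>>Fc1c(F)c(F)c(/[CH:9]=[CH:4]/[CH:3]=[CH2:6])c(F)c1F`

`CC(C)(C)O[C@H:9]1[CH:4]=[CH:3][CH2:6]1>>CC(C)(C)O/[CH:9]=[CH:4]/[CH:3]=[CH2:6]`

The two reactions drawn here belong to one class: read from left to right, each is an electrocyclic ring opening of a cyclobutene.

The single change between the two structures is the group on C9: a pentafluorophenyl ring in the pentafluorophenyl member, a tert-butoxy group in the tert-butoxy member. Each reactant is a cyclobutene, a four-membered carbon ring with one double bond in the ring and one substituent on a saturated ring carbon. Around the ring the atoms run C9, C4, C3, C6. C9 carries the group and one hydrogen, C4 and C3 are the two doubly bonded carbons with one hydrogen each, and C6 is a methylene carbon joined to both C3 and C9. In the pentafluorophenyl member, a benzene ring with five fluorine atoms is joined to C9 through a ring carbon. In the tert-butoxy member, an oxygen atom is joined to C9, and that oxygen also bears a carbon with three methyl groups. The same changes occur in both reactions. C9-C6 breaks, and no new connection between atoms forms. C4-C3 drops to a single bond, while C9-C4 and C3-C6 each rise to a double bond. The varied group therefore stands directly on C9, an atom of the breaking bond, and no bond inside it changes as drawn. Each product is an open chain of four carbons, a conjugated diene with a methylene end at C6 and the group at the other end on C9, drawn trans across C9-C4.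

The two barriers have the same kind of zero: the reactant at its lowest located minimum; both levels use one set of geometries, optimised at B3LYP-D3(BJ)/def2-SVP; a gap is called only where it is larger than 1.0 kcal/mol; the kind of energy and the medium stay the same throughout: electronic energy, in the gas phase.

At B3LYP/def2-SVP, the pentafluorophenyl member has a barrier of 28.1 kcal/mol and the tert-butoxy member one of 23.3 kcal/mol, a gap of 4.8 kcal/mol with the tert-butoxy member as the lower.

The pentafluorophenyl member's barrier stands at 28.2 kcal/mol and the tert-butoxy member's at 23.4 kcal/mol at B3LYP-D3(BJ)/def2-SVP, a gap of 4.8 kcal/mol with the tert-butoxy member as the lower.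

Set against B3LYP/def2-SVP, B3LYP-D3(BJ)/def2-SVP moves the pentafluorophenyl member's barrier by +0.1 kcal/mol and the tert-butoxy member's by +0.1 kcal/mol: taken as the tert-butoxy member's barrier less the pentafluorophenyl member's, the gap is -4.8 kcal/mol before the change and after, the same to the tenth.

Across 177 counted pairs of 120 reactions in this class, the same change of level moves a barrier by 0.7 kcal/mol in the median and a pair's gap by 0.1 kcal/mol, sizes without sign; eight of ten gaps move by 0.8 kcal/mol or less; the order that is called at B3LYP/def2-SVP, in 113 pairs, stands at B3LYP-D3(BJ)/def2-SVP in 107, is turned round in none and is too close to call in 6; this pair is one of those counted.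

Where a further pair of the class comes in, the gap at B3LYP/def2-SVP carries over to B3LYP-D3(BJ)/def2-SVP as it is, within 0.8 kcal/mol in eight cases of ten; against a gap's 0.1 kcal/mol, a barrier's own median move is 0.7 kcal/mol: twice as much or more; what is counted is what the change of level does to a pair's gap, not the error of either level.

Worked on this pair: a move of 0.0 kcal/mol, within the allowance of 0.8 kcal/mol; and the order stands: the lower barrier is the tert-butoxy member's at B3LYP/def2-SVP and at B3LYP-D3(BJ)/def2-SVP.

How often such an estimate holds was counted on some computed cases of the class; for further cases it may hold less often.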